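On the left stand two ketenes. In `C=[C:8]=[O:6]` the central carbon C8 carries a bare methylene end and is double-bonded to O6. In `C[C:2](Cl)=[C:9]=O` the central carbon is C9, which carries a carbonyl oxygen, and its neighbour C2 bears a methyl group and a chlorine.

What has to happen can be read off the right-hand side. C2-C8 forms, and C9-O6 forms. C2-C9 drops to a single bond, and C8-O6 drops to a single bond. The product `C=[C:8]1[O:6][C:9](=O)[C@:2]1(C)Cl` holds a four-membered ring. In it C8 and C9 are joined through O6 on one side and through C2 on the other. The methylene end stays on C8 outside the ring, C9 keeps its carbonyl oxygen, and C2 keeps its methyl group and its chlorine.

The step drawn here, read from left to right, is a [2+2] cycloaddition of two ketenes to a 4-alkylidene beta-lactone (the diketene type).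

Which of the two new bonds should come first, and how? One would expect the polarity of the two partners to decide this. The forecaster reasoned that a ketene should be nucleophilic at its alpha carbon and at oxygen and strongly electrophilic at its central carbon. It reasoned that the methyl group should make C2 more nucleophilic, and it judged that the chlorine would still leave C2 the softest nucleophilic site. The forecaster thought of C8 as an open electrophile. The forecaster expected C2 to approach C8 as the first event. The forecaster pictured negative charge on O6 and positive charge on C9 at that stage. It expected the chlorine lone pairs and the methyl group to support that positive charge, but it was mistaken about the lone pairs, which cannot conjugate with C9 because C2 becomes saturated as C2-C8 forms. Only once that carbon-carbon bond was largely made would O6 swing onto C9 and close the ring. The path should then run in two stages, with C2-C8 changing before C9-O6. The forecaster concluded that the transition state should sit in a central position on the path. The forecaster guessed a height for the barrier above the complex of the two partners. It reasoned that the crossed approach of the two ketenes should keep that barrier down, and it expected the chlorine to make its partner more reactive.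

The question now is what the calculation finds along the path. The level is B3LYP-D3(BJ)/def2-SVP in the gas phase and the energies are given in electronic energy, unless something else is named; a barrier is counted from the complex of the two partners. Bond orders are Wiberg bond orders in the IAO basis and charges are IAO charges.

Where do the reacting atoms stand near the start of the stretch? The pairs to look at are C2 with C8 and C9 with O6. 3% into the stretch of the path in which the bonds change, the electronic energy at B3LYP-D3(BJ)/def2-SVP in the gas phase stands at 10.2 kcal/mol above the complex of the two partners; C2-C8 is 2.36 Å long (bond order 0.10), C9-O6 is 2.70 Å long (0.02).

Where on this stretch does the transition state lie? The transition state lies at 33% of the stretch of the path in which the bonds change. How do the two new bonds compare at that point? At the transition state, C9-O6 is less advanced than C2-C8. The blind forecast that the transition state would be central does not hold: judged by how far the bond changes have come, the transition state is early.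

How high is this point? The calculation finds a barrier in electronic energy above the complex of the two partners at B3LYP-D3(BJ)/def2-SVP in the gas phase that comes to 22.1 kcal/mol. Beside it stands a barrier in electronic energy above the complex of the two partners at ωB97M-V/def2-TZVP//B3LYP-D3(BJ)/def2-SVP in the gas phase that comes to 22.7 kcal/mol. The blind forecast of 22.0 kcal/mol for the barrier in electronic energy above the complex of the two partners at B3LYP-D3(BJ)/def2-SVP in the gas phase was 0.1 kcal/mol too low, which counts as a hit.

Do the two new bonds change together or one after the other? The measure for each bond is its own place on the stretch. C2-C8 is half changed at 30% of the stretch of the path in which the bonds change, and C9-O6 is half changed at 68% of that stretch. As to the sequence, the blind forecast that C2-C8 would change before C9-O6 along the path holds: along the path C2-C8 changes before C9-O6. The shape of the path comes next: the forecast that the path would run in two stages does not hold: the path runs in one stage.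

What is there to see beyond those places on the stretch? The same two pairs of atoms are the ones to read again. 74% into the stretch of the path in which the bonds change, the electronic energy at B3LYP-D3(BJ)/def2-SVP in the gas phase stands at 4.3 kcal/mol above the complex of the two partners; C2-C8 is 1.54 Å long (bond order 0.90), C9-O6 is 1.80 Å long (0.58). At 74% of that stretch the path is not yet at its end: the energy there lies 31.4 kcal/mol above the minimum at the product end of the path. The calculation gives a -27.1 kcal/mol reaction energy in electronic energy between the minima at the two ends of the path at B3LYP-D3(BJ)/def2-SVP in the gas phase.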